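`CN(C)C(=O)[CH:1]=[N+:3]=[N-:2].CC(=O)[C:8]#[CH:6]`

Let us draw the ring in which the bonds change: C1, N3, N2, C6 and C8, five reacting atoms at the saddle point. Three of them come from the diazo compound `CN(C)C(=O)[CH:1]=[N+:3]=[N-:2]`, where C1 carries the dimethylamide group, N3 has the formal positive charge and the terminal N2 the negative one. The other two come from the alkyne `CC(=O)[C:8]#[CH:6]`, where C8 bears the acetyl group and C6 is the end with a hydrogen.

Now we connect them. C1-C8 forms and N2-C6 forms, so carbon meets carbon and the terminal nitrogen meets the unsubstituted alkyne end. C1-N3 drops to a single bond. C8-C6 goes from triple as drawn to double as drawn. What we get is `CC(=O)[C:8]1=[CH:6][N:2]=[N:3][C@@H:1]1C(=O)N(C)C`, a five-membered heterocycle in which the two carbonyl groups sit on neighbouring carbons, C1 and C8, and C1 has become a stereocentre.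

The saddle point and the minima on both sides of it are optimised at B3LYP-D3(BJ)/def2-SVP, and every other level we talk about is a single point on those structures. Before we write any energy on the board, the convention: unless something else is named, an energy here is an electronic energy at B3LYP-D3(BJ)/def2-SVP in the gas phase, and a barrier is counted from the separated molecules.

Here is what we want to know. How high is the barrier of this step at the level of the geometries? What does the number do when we keep the basis set and go to the second name on our list? What happens when that same name gets its second basis set? And what does the third name do with the first basis set?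

We take the shifts in that order. From the computed single points, in electronic energy in the gas phase, the change from B3LYP-D3(BJ)/def2-SVP to PBE0-D3(BJ)/def2-SVP//B3LYP-D3(BJ)/def2-SVP moves the barrier, counted from the separated molecules, by 0.6 kcal/mol, which counts as about the same. With the other basis set, in electronic energy in the gas phase, the change from B3LYP-D3(BJ)/def2-SVP to PBE0-D3(BJ)/def2-TZVP//B3LYP-D3(BJ)/def2-SVP raises the barrier, counted from the separated molecules, by 2.3 kcal/mol. For the remaining level, in electronic energy in the gas phase, the change from B3LYP-D3(BJ)/def2-SVP to ωB97X-D/def2-SVP//B3LYP-D3(BJ)/def2-SVP raises the barrier, counted from the separated molecules, by 3.7 kcal/mol.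

Now the barriers themselves go up on the board, in the same order of levels. Keeping the structures of the saddle point and of the minima on both sides as B3LYP-D3(BJ)/def2-SVP gave them, the barrier in electronic energy above the separated molecules in the gas phase is 8.2 kcal/mol at B3LYP-D3(BJ)/def2-SVP, 7.6 kcal/mol at PBE0-D3(BJ)/def2-SVP, 10.5 kcal/mol at PBE0-D3(BJ)/def2-TZVP and 11.9 kcal/mol at ωB97X-D/def2-SVP.

The reaction energies get their own corner of the board. At the level of the geometries the calculation finds a -53.3 kcal/mol reaction energy in electronic energy between the separate, relaxed molecules of the two sides at B3LYP-D3(BJ)/def2-SVP in the gas phase. The next entry is a -61.7 kcal/mol reaction energy in electronic energy between the separate, relaxed molecules of the two sides at PBE0-D3(BJ)/def2-SVP//B3LYP-D3(BJ)/def2-SVP in the gas phase. Beside it we write a -56.7 kcal/mol reaction energy in electronic energy between the separate, relaxed molecules of the two sides at PBE0-D3(BJ)/def2-TZVP//B3LYP-D3(BJ)/def2-SVP in the gas phase. The row closes with a -58.6 kcal/mol reaction energy in electronic energy between the separate, relaxed molecules of the two sides at ωB97X-D/def2-SVP//B3LYP-D3(BJ)/def2-SVP in the gas phase.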